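What could the forecaster see, and what stayed hidden from it? It had the structures and the bonds that change, and it had no number from any calculation. The reaction before it is `CC(C)[C:9]([C:7](C)=[O:3])=[C:10]=[O:4].C[C:6]#[CH:5]>>CC(C)[c:9]1[c:7](C)[o:3][c:6](C)[cH:5][c:10]1=[O:4]`. The step drawn here, read from left to right, is a [4+2] cycloaddition of an alpha-oxoketene with an alkyne to a 4H-pyran-4-one. Partner A is `C[C:7](=[O:3])[C:9](=[C:10]=[O:4])C(C)C`, which bears O3, O4, C7, C9 and C10, and partner B is `[CH:5]#[C:6]C`, which bears C5 and C6. The drawing gives the connections: C9 carries the isopropyl group, C7 carries a methyl group and the carbonyl oxygen O3, and C10 is the central ketene carbon with O4 on it. C5 is the terminal alkyne carbon, and C6 carries the methyl group. Two bonds must form, O3-C6 and C10-C5. The drawn product holds a six-membered ring. What the drawing leaves open comes down to three questions: how long are the two new bonds at the saddle point, how far along the path does that point stand, and how high does it lie?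

The forecaster reasoned that the central ketene carbon C10 would be strongly electrophilic and that O3 would be the nucleophilic end of the four-atom unit. It expected the terminal carbon C5 to attack C10, and it pictured C10-C5 at a partly formed cycloaddition distance. O3-C6 should remain long at the saddle point, with closure at oxygen coming mostly past the barrier. The forecaster argued that the stiff pi bond of the alkyne would push the barrier up, and it reasoned that the electrophilic ketene carbon would hold the barrier back. The forecaster concluded that the transition state would be early because the step should be strongly exothermic.

The calculation locates a saddle point with a single imaginary frequency of 423i cm-1. How long is the carbon-carbon bond there? The optimised structure has a C10-C5 distance of 1.99 Å at the transition state. The forecast of 2.05 Å for C10-C5 was 0.06 Å too long, which counts as a hit. And the carbon-oxygen bond? The same structure has an O3-C6 distance of 2.33 Å. The forecast of 2.75 Å for O3-C6 was 0.42 Å too long. For scale, the path ends with a C10-C5 distance of 1.46 Å at the product end of the path and an O3-C6 distance of 1.35 Å.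

A length leaves one thing open: how far has each bond come? By bond order is meant the Wiberg bond order in the IAO basis, by charge the IAO charge, at B3LYP-D3(BJ)/def2-SVP. The saddle point carries a C10-C5 bond order of 0.39 at the transition state and an O3-C6 bond order of 0.12. Among the bonds already present, it carries a C6-C5 bond order of 2.44 and a C7-C9 bond order of 1.20. C10-C5 has made 36% of its change in bond order, and O3-C6 has made 11% of its change in bond order. The two forming bonds have made 23% of their change in bond order on average. The blind forecast that the transition state would be early holds: this is an early transition state.

What do the frontier orbitals of the separate partners offer? The gap from the HOMO of partner A to the LUMO of partner B at B3LYP-D3(BJ)/def2-SVP, 8.0 eV, is larger than the gap from the HOMO of partner B to the LUMO of partner A at B3LYP-D3(BJ)/def2-SVP, 5.9 eV. How much charge has moved at the saddle point? Partner B has given up 0.20 e of charge at the transition state, and partner A has taken up 0.20 e of charge at the transition state.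

That leaves the cost of reaching this structure. The level is ωB97M-V/def2-TZVP//B3LYP-D3(BJ)/def2-SVP in the gas phase and the energies are given in electronic energy, unless something else is named; a barrier is counted from the separated molecules. How is the climb made up? The 21.5 kcal/mol of electronic energy to distort partner A, the 8.3 kcal/mol of electronic energy to distort partner B and the electronic interaction energy of -13.3 kcal/mol between them add up to the barrier of 16.5 kcal/mol in electronic energy above the separated molecules at B3LYP-D3(BJ)/def2-SVP in the gas phase. And the step as a whole? The calculation arrives at a reaction energy of -57.6 kcal/mol in electronic energy between the separate, relaxed molecules of the two sides at ωB97M-V/def2-TZVP//B3LYP-D3(BJ)/def2-SVP in the gas phase. One method alone is thin evidence for a barrier, so what do the others give? The barrier in electronic energy above the separated molecules in the gas phase, always with the saddle point and the minima on both sides as optimised at B3LYP-D3(BJ)/def2-SVP, comes to 16.5 kcal/mol at B3LYP-D3(BJ)/def2-SVP, 23.2 kcal/mol at M06-2X/6-311+G(d,p), 24.6 kcal/mol at M06-2X/def2-TZVP, 18.7 kcal/mol at PBE0-D3(BJ)/def2-TZVP and 23.3 kcal/mol at ωB97M-V/def2-TZVP. The blind forecast of 24.0 kcal/mol for the barrier in electronic energy above the separated molecules at ωB97M-V/def2-TZVP//B3LYP-D3(BJ)/def2-SVP in the gas phase was 0.7 kcal/mol too high, which counts as a hit.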